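`c1ccc([C:3]#[N+:9][CH2-:1])cc1.C[C:5](C(F)F)=[O:7]`

Both reactions keep the same ketone, `C[C:5](=[O:7])C(F)F`, with a methyl group and a difluoromethyl group on its carbonyl carbon C5, and O7 as its oxygen. Both also keep the same three-atom chain in the other molecule: C3 triply bonded to N9, a formal plus on N9, and a methylene end C1 with a formal minus. Let us put the phenyl reaction on the board: `c1ccc([C:3]#[N+:9][CH2-:1])cc1.C[C:5](C(F)F)=[O:7]>>C[C@:5]1(C(F)F)[C:3](c2ccccc2)=[N:9][CH2:1][O:7]1`. Beside it goes the hydrogen reaction: `[CH:3]#[N+:9][CH2-:1].C[C:5](C(F)F)=[O:7]>>C[C@@:5]1(C(F)F)[CH:3]=[N:9][CH2:1][O:7]1`.

Two bonds form in each drawing, C3-C5 and C1-O7, while C3-N9 drops to a double bond and C5-O7 drops to a single bond. The product `C[C@@]1(C(F)F)OCN=C1c1ccccc1` holds a five-membered ring, and so does `C[C@@]1(C(F)F)C=NCO1`.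

What we have changed is the group on C3: phenyl in one member, hydrogen in the other. C3 is one end of the new bond C3-C5, and the varied group stands directly on that reacting atom. C1 sits two bonds away from C3, across N9.

Now we have our questions. What does this one swap do to the barrier? What do the two transition states look like, bond by bond? Where does each step end?

We need a convention for the energies, and here it is: unless something else is named, an energy here is an electronic energy at ωB97M-V/def2-TZVP on geometries from B3LYP-D3(BJ)/def2-SVP in the gas phase, and a barrier is counted from the separated molecules. In the calculation, going from the hydrogen member to the phenyl member lowers the barrier in electronic energy above the separated molecules at ωB97M-V/def2-TZVP//B3LYP-D3(BJ)/def2-SVP in the gas phase by 2.0 kcal/mol, from -1.0 kcal/mol to -3.0 kcal/mol.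

Now we look at each transition state. The varied group stands on C3, and the bond to ask about is C3-C5, then C1-O7, at the far end of the chain. How far has each come? When we speak of progress, by bond order is meant the Wiberg bond order in the IAO basis, at B3LYP-D3(BJ)/def2-SVP. We take the hydrogen member: at the transition state of the hydrogen member, C1-O7 is less advanced than C3-C5. We turn to the phenyl drawing: at the transition state of the phenyl member, C1-O7 is less advanced than C3-C5. Setting the two members side by side, the two members are about the same in the mean share of their change in bond order that the two forming bonds have made, the share of its change in bond order that C3-C5 has made, the share of its change in bond order that C1-O7 has made and the synchronicity, all at the transition state.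

Where on the path does the saddle point sit? Here the transition state is early in both members.

And where does the step end? We read from the calculation that the reaction energy in electronic energy between the separate, relaxed molecules of the two sides at ωB97M-V/def2-TZVP//B3LYP-D3(BJ)/def2-SVP in the gas phase for the hydrogen member, -62.6 kcal/mol, and that for the phenyl member, -62.6 kcal/mol, are about the same.

We close the board with a second pair of barriers: the barrier in electronic energy above the separated molecules at B3LYP-D3(BJ)/def2-SVP in the gas phase for the hydrogen member, -2.6 kcal/mol, is higher than that for the phenyl member, -6.5 kcal/mol.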